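`CO[C:2]([O:6][C@@H:9](C1CC1)[CH:5]=[CH2:3])=[CH2:7]`

Both reactants carry a methoxy group on C2, a methylene end at C7, and O6 as the link from C2 to C9. C9 bears the vinyl unit C5-C3 and one other group: a cyclopropyl ring in `[CH2:3]=[CH:5][C@@H:9]([O:6][C:2](=[CH2:7])OC)C1CC1`, a 3-furyl ring in `[CH2:3]=[CH:5][C@@H:9]([O:6][C:2](=[CH2:7])OC)c1ccoc1`. C7-C3 forms and O6-C9 breaks, while C2-O6 and C9-C5 rise to double bonds and C7-C2 and C5-C3 drop to single bonds. The six atoms C2, O6, C9, C5, C3 and C7 make up the reacting ring, and the transition state is a boat in each member. The one change thus sits directly on a reacting atom: C9 is an end of the breaking bond O6-C9.

From these structures the forecaster reasoned that events at C9 would matter most. It reasoned that a group on C9 able to conjugate with the forming double bond and take up partial positive charge there would lower the barrier. The forecaster expected the planar 3-furyl ring to do both throughout the transition state. The cyclopropyl group should also help through its bent bonds, but it would need a particular orientation and would interact more weakly. The forecaster expected the 3-furyl member to have the lower barrier, and it guessed a figure for the gap.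

Barriers are counted from the reactant at its lowest located minimum; unless something else is named they are given in electronic energy, in the gas phase, at ωB97M-V/def2-TZVP//B3LYP-D3(BJ)/def2-SVP. The blind forecast that the 3-furyl member would have the lower barrier holds: the barrier in electronic energy above the reactant at its lowest located minimum at ωB97M-V/def2-TZVP//B3LYP-D3(BJ)/def2-SVP in the gas phase for the 3-furyl member, 23.2 kcal/mol, is lower than that for the cyclopropyl member, 24.9 kcal/mol. As to the size of the gap, the blind forecast of 1.5 kcal/mol for the gap by which the 3-furyl member would lie below the other, both barriers taken in electronic energy above the reactant at its lowest located minimum at ωB97M-V/def2-TZVP//B3LYP-D3(BJ)/def2-SVP in the gas phase, came out 0.2 kcal/mol too small, which counts as a hit. Barrier against barrier, the barrier in electronic energy above the reactant at its lowest located minimum at ωB97M-V/def2-TZVP//B3LYP-D3(BJ)/def2-SVP in the gas phase of the 3-furyl member lies 1.7 kcal/mol below that of the cyclopropyl member.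

Bond orders are Wiberg bond orders in the IAO basis, at B3LYP-D3(BJ)/def2-SVP. The varied group stands on C9. The next bond to ask about is O6-C9, set against C7-C3. At the transition state of the cyclopropyl member, O6-C9 is further along than C7-C3, and at the transition state of the 3-furyl member, C7-C3 is less advanced than O6-C9. Member against member, the two members are about the same in the mean share of their change in bond order that the two forming and breaking bonds have made, the share of its change in bond order that C7-C3 has made and the share of its change in bond order that O6-C9 has made, all at the transition state. On the place of the saddle point along the path, the transition state is early in both members. How evenly the bonds change is a separate question: the synchronicity at the transition state of the 3-furyl member, 0.45, is smaller than that at the transition state of the cyclopropyl member, 0.53.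

Now the end of the step: the reaction energy in electronic energy between the separate, relaxed molecules of the two sides at ωB97M-V/def2-TZVP//B3LYP-D3(BJ)/def2-SVP in the gas phase for the 3-furyl member, -39.6 kcal/mol, is lower than that for the cyclopropyl member, -36.8 kcal/mol. A second pair of barriers stands beside the first: the barrier in electronic energy above the reactant at its lowest located minimum at B3LYP-D3(BJ)/def2-SVP in the gas phase for the 3-furyl member, 16.6 kcal/mol, is lower than that for the cyclopropyl member, 19.6 kcal/mol.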